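`FC(F)(F)[C:6]#[N+:3][O-:4].C1C[C:7](=[O:1])C1`

Which bonds change when this nitrile oxide meets cyclobutanone, and what sits at the atoms that react?

The drawing has a trifluoromethyl group on C6 and two ring methylene groups on C7: `FC(F)(F)[C:6]#[N+:3][O-:4].C1C[C:7](=[O:1])C1>>FC(F)(F)[C:6]1=[N:3][O:4][C:7]2(CCC2)[O:1]1`. The step drawn here, read from left to right, is a 1,3-dipolar cycloaddition of a nitrile oxide to a carbonyl group. In the nitrile oxide, C6 is joined by a triple bond to N3, which bears a formal positive charge, and N3 is joined to O4, which bears a formal negative charge. The other molecule is cyclobutanone, a four-membered carbocycle whose carbonyl carbon C7 is double-bonded to O1. Two bonds form: C6-O1 joins the carbonyl oxygen to the nitrile oxide carbon, and O4-C7 joins the terminal oxygen to the carbonyl carbon. O1-C7 drops to a single bond. C6-N3 is drawn double in the product, and N3 and O4 carry no formal charge there. C7 then bears O1, O4 and its two methylene groups, and it is the atom shared by the four-membered carbocycle and a new five-membered ring of C6, N3, O4, C7 and O1.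

The geometries are those optimised in the gas phase, and a solvent model enters by single-point energies on them; barriers are told in electronic energy, at B3LYP-D3(BJ)/def2-SVP; every barrier is taken from the separated molecules. In the gas phase this step's barrier is 12.9 kcal/mol; in a conductor-like polarizable continuum model of toluene it is 14.7 kcal/mol; the shift with the change of medium is +1.8 kcal/mol. Taking the 72 counted steps of the class together, the same change of medium shifts the barrier by +1.5 kcal/mol in the median, and by +1.2 kcal/mol to +1.9 kcal/mol in eight of ten; this step belongs to those counted and lies within that span. Turning to a further step of this class, its barrier in the gas phase plus 1.5 kcal/mol stands for the one in the conductor-like model of toluene; the margin that goes with the estimate is 0.4 kcal/mol, the span's greatest distance from the median; the margin is on the shift alone, not on how true the continuum model is. This step's barrier by the rule is 12.9 kcal/mol plus 1.5 kcal/mol, which is 14.4 kcal/mol, while the conductor-like model of toluene gives 14.7 kcal/mol; the two lie 0.3 kcal/mol apart, inside the margin; the barrier in the gas phase, left as it is, lies 1.8 kcal/mol from the value computed in the conductor-like model of toluene.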